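Exam question: what does the step `F/[C:5](=[CH:9]\CCC[CH:2]=[CH2:7])[CH:8]=[CH2:4]>>F[C:5]1=[CH:8][CH2:4][CH2:7][C@@H:2]2CCC[C@@H:9]21` do, where does its transition state lie, and how high is its barrier?

Fluorine sits on C5, which also carries C8 and is double-bonded to C9. C8 is double-bonded to C4, a methylene end. C9 bears a three-carbon chain that runs to C2, and C2 is double-bonded to C7, the other methylene end. Two bonds form, C9-C2 and C4-C7. C5-C8 gains double-bond character, while C9-C5, C8-C4 and C2-C7 drop to single bonds. The product as drawn has a six-membered ring fused to a five-membered ring, and its fluorine stands on the ring double bond.

The step drawn here, read from left to right, is an intramolecular Diels-Alder reaction.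

The forecaster reasoned that neither the plain terminal alkene nor the diene carrying the fluorine was strongly activated, so it expected a barrier typical of an unactivated intramolecular closure. The forecaster expected both new bonds to form in one concerted event with no intermediate. It reasoned that the tether would pull C2 towards C9 before C4 and C7 could approach, so C9-C2 should change ahead of C4-C7. The transition state was expected to lie roughly midway and to be central.

Unless the sentence names something else, read every energy as electronic energy at B3LYP-D3(BJ)/def2-SVP in the gas phase and every barrier as measured from the minimum at the reactant end of the path. Charges are IAO charges and bond orders are Wiberg bond orders in the IAO basis.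

The atoms to look at are those of C9-C2 and C4-C7, and the point at 24% of the stretch of the path in which the bonds change has an electronic energy at B3LYP-D3(BJ)/def2-SVP in the gas phase of 15.0 kcal/mol above the minimum at the reactant end of the path, with 2.51 Å for C9-C2 (bond order 0.12), 2.41 Å for C4-C7 (0.16).

Where does the transition state lie? The transition state is reached at 44% of the stretch of the path in which the bonds change. As for its position by bond order, the blind forecast that the transition state would be central does not hold: the two forming bonds have made 36% of their change in bond order at the transition state, on average: by that measure (under 40% early, over 60% late) it is early; where it lies on the way, in per cent of the stretch, is another measure. The ring fusion at the transition state is cis.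

How high is the barrier? The calculation gives a 24.5 kcal/mol barrier in electronic energy above the minimum at the reactant end of the path at ωB97M-V/def2-TZVP//B3LYP-D3(BJ)/def2-SVP in the gas phase. Beside it stands a 19.3 kcal/mol barrier in electronic energy above the minimum at the reactant end of the path at B3LYP-D3(BJ)/def2-SVP in the gas phase. The blind forecast of 24.0 kcal/mol for the barrier in electronic energy above the minimum at the reactant end of the path at B3LYP-D3(BJ)/def2-SVP in the gas phase was 4.7 kcal/mol too high.

Do C9-C2 and C4-C7 change together or one after the other? C9-C2 reaches half of its change at 55% of the stretch of the path in which the bonds change, and C4-C7 reaches half of its change at 50% of that stretch. The blind forecast that C9-C2 would change before C4-C7 along the path has the numbers leaning against it: they put C4-C7 ahead, though not by enough on every measure for a firm call. The forecast that the path would run in one stage holds: the path runs in one stage.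

Then, for C9-C2 and C4-C7, the point at 77% of the stretch of the path in which the bonds change has an electronic energy at B3LYP-D3(BJ)/def2-SVP in the gas phase of 1.5 kcal/mol below the minimum at the reactant end of the path, with 2.00 Å for C9-C2 (bond order 0.75), 1.78 Å for C4-C7 (0.88).

The path goes on beyond the point at 77% of that stretch: the energy there is still 37.8 kcal/mol above the minimum at the product end of the path. The step has a reaction energy of -39.3 kcal/mol in electronic energy between the minima at the two ends of the path at B3LYP-D3(BJ)/def2-SVP in the gas phase.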